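`C[CH:7]=[N+:3]=[N-:2].C[C:8](C1CCCC1)=[CH2:5]`

Five atoms make up the ring we draw on the board: C7, N3, N2, C8 and C5. Let us write the whole reaction beside it: `C[CH:7]=[N+:3]=[N-:2].C[C:8](C1CCCC1)=[CH2:5]>>C[C@@H:7]1[N:3]=[N:2][C@@:8](C)(C2CCCC2)[CH2:5]1`. The step drawn here, read from left to right, is a 1,3-dipolar cycloaddition of a diazo compound to an alkene. Reading the drawing, two bonds form, C7-C5 and N2-C8. C5-C8 drops to a single bond, and C7-N3 drops to a single bond. How high is the barrier of this step? And when we write one number on the board, what kind of energy is it, and where does the count begin?

We fix a convention now: the level is ωB97M-V/def2-TZVP//B3LYP-D3(BJ)/def2-SVP in the gas phase, the energies are given in electronic energy and a barrier is counted from the separated molecules, unless something else is named. For the saddle point of this ring we then write a barrier of 15.0 kcal/mol at ωB97M-V/def2-TZVP//B3LYP-D3(BJ)/def2-SVP in the gas phase, in electronic energy, above the separated molecules.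

Now we walk through the kinds of energy, one at a time, and keep the same zero. Our next entry is a barrier of 16.3 kcal/mol at ωB97M-V/def2-TZVP//B3LYP-D3(BJ)/def2-SVP in the gas phase, in electronic energy with zero-point energy, above the separated molecules. The enthalpy of activation is the difference in enthalpy between the saddle point and the starting molecules, the heat taken up on reaching the saddle point at constant pressure. The calculation places here a barrier of 15.7 kcal/mol at ωB97M-V/def2-TZVP//B3LYP-D3(BJ)/def2-SVP in the gas phase, in enthalpy, above the separated molecules. Free energy is the next column on the board. Its entry is a barrier of 29.2 kcal/mol at ωB97M-V/def2-TZVP//B3LYP-D3(BJ)/def2-SVP in the gas phase, in free energy (harmonic, 1 atm), above the separated molecules. Then the low modes get their own treatment. We write down a barrier of 29.6 kcal/mol at ωB97M-V/def2-TZVP//B3LYP-D3(BJ)/def2-SVP in the gas phase, in free energy (low modes after Grimme, 1 atm), above the separated molecules. Last, we switch the standard state. The harmonic treatment stands at a barrier of 27.3 kcal/mol at ωB97M-V/def2-TZVP//B3LYP-D3(BJ)/def2-SVP in the gas phase, in free energy (harmonic, 1 M), above the separated molecules. Beside it goes a barrier of 27.7 kcal/mol at ωB97M-V/def2-TZVP//B3LYP-D3(BJ)/def2-SVP in the gas phase, in free energy (low modes after Grimme, 1 M), above the separated molecules.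

Where else can the count begin? The two partners also form a complex, and that minimum is a starting point of its own. Counted from it, the saddle point lies at a barrier of 19.1 kcal/mol at ωB97M-V/def2-TZVP//B3LYP-D3(BJ)/def2-SVP in the gas phase, in electronic energy, above the complex of the two partners. The enthalpy entry is a barrier of 18.4 kcal/mol at ωB97M-V/def2-TZVP//B3LYP-D3(BJ)/def2-SVP in the gas phase, in enthalpy, above the complex of the two partners. For free energy we note a barrier of 23.9 kcal/mol at ωB97M-V/def2-TZVP//B3LYP-D3(BJ)/def2-SVP in the gas phase, in free energy (harmonic, 1 M), above the complex of the two partners.

How far apart do the two starting points lie? Counted from the complex of the two partners the barrier in electronic energy at B3LYP-D3(BJ)/def2-SVP in the gas phase is 5.6 kcal/mol higher than counted from the separated molecules. One caution: in a basis of this size each partner borrows the other's basis functions once the two are close, which lowers the complex and the transition state by a few kcal/mol against the separated molecules (basis-set superposition).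

Where does the step lead? We end at the ring drawn on the right of the reaction. The step has a reaction energy of -31.6 kcal/mol at B3LYP-D3(BJ)/def2-SVP in the gas phase, in electronic energy, between the minima at the two ends of the path. The step has a reaction energy of -39.4 kcal/mol at ωB97M-V/def2-TZVP//B3LYP-D3(BJ)/def2-SVP in the gas phase, in electronic energy, between the minima at the two ends of the path.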